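`Clc1ccccc1[C:2]1=[CH:7][CH2:9][C:5](=[O:8])[CH2:6]1>>[O+:8]#[C-:5].Clc1ccccc1[C:2]([CH:7]=[CH2:9])=[CH2:6]`

`Cl[C:2]1=[CH:7][CH2:9][C:5](=[O:8])[CH2:6]1>>[O+:8]#[C-:5].Cl[C:2]([CH:7]=[CH2:9])=[CH2:6]`

One class holds both reactions shown: taken from left to right as drawn, either one is a cheletropic loss of carbon monoxide from a cyclic ketone to a diene.

Common to the 2-chlorophenyl member and the chloro member is the ring on the left-hand side: five carbon atoms, C2, C7, C9, C5 and C6, with O8 on C5 as a ketone oxygen and a double bond between C7 and C2. Each left-hand side is this one molecule. Each right-hand side holds two molecules: carbon monoxide, made up of C5 and O8, and an open-chain diene with the carbon chain C6, C2, C7, C9. The bond changes are the same in both members. C9-C5 and C6-C5 break, and C5-O8 rises to a triple bond. C9-C7 rises to a double bond, C2-C6 rises to a double bond, and C7-C2 drops to a single bond. The one group that is changed is the substituent on C2: a 2-chlorophenyl ring in the 2-chlorophenyl member, a chlorine atom in the chloro member. On both sides it stands on C2, itself an atom whose bonds change, as one end of C7-C2 and of C2-C6. On the left-hand side, C6 lies between C2 and C5, the carbon whose two ring bonds break. On the right-hand side, C2 stands in the diene between C6 and C7.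

Reactants and products keep the structures optimised at B3LYP-D3(BJ)/def2-SVP, where their harmonic frequencies are computed as well; the reaction energies compared come from the single level B3LYP-D3(BJ)/def2-SVP, for the gas phase; lower means further towards the negative; at 1.0 kcal/mol or less apart, two reaction energies are too close to call; one definition serves both members: right-hand side less left-hand side, taken between the separate, relaxed molecules of the two sides; a molecule's zero-point-corrected energy takes in, beside the electronic energy, the energy that its harmonic vibrations keep at absolute zero.

In electronic energy, 30.6 kcal/mol is computed as the reaction energy of the 2-chlorophenyl member, 28.3 kcal/mol as that of the chloro member: a difference of 2.3 kcal/mol, and the chloro member lies lower.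

The 2-chlorophenyl member's reaction energy in the zero-point-corrected energy amounts to 26.5 kcal/mol, the chloro member's to 24.2 kcal/mol; the chloro member's reaction energy is the lower of the two, by 2.3 kcal/mol.

Run the chloro member's reaction forwards and the 2-chlorophenyl member's backwards, on paper: the energy of that exchange is the chloro member's reaction energy less the 2-chlorophenyl member's.

Between electronic energy and the zero-point-corrected energy the shifts in reaction energy are -4.1 kcal/mol for the 2-chlorophenyl member, -4.1 kcal/mol for the chloro member; the difference is -2.3 kcal/mol both times: unchanged to the tenth.

Within the class (320 counted pairs from 264 reactions), one reaction energy shifts by 4.1 kcal/mol and a pair's difference by 0.1 kcal/mol (median sizes); in eight pairs out of ten the difference changes by 0.3 kcal/mol at most; for the 192 pairs that can be ranked in electronic energy, the ranking in the zero-point-corrected energy is the same in 178, reversed in none and too close to call in 14; this pair was itself counted.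

In the case of one more pair from this class, take the difference in the zero-point-corrected energy to be its value in electronic energy: within 0.3 kcal/mol of that value eight times out of ten; the lower member stays the lower in 178 of 192 pairs that can be ranked; the 0.1 kcal/mol of a difference compares with 4.1 kcal/mol for a reaction energy on its own: at least double; whether the harmonic treatment is right in itself, these counts do not say.

In this pair the difference is the same to the tenth at both settings, within the rule's 0.3 kcal/mol; and the chloro member keeps the lower reaction energy from electronic energy to the zero-point-corrected energy.

How often such an estimate holds was counted on some computed cases of the class; for further cases it may hold less often.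

On the same geometries the more reliable ωB97M-V/def2-TZVP gives electronic reaction energies of +25.1 kcal/mol for the 2-chlorophenyl member and +24.0 kcal/mol for the chloro member.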